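Four bonds have to change in `O/[CH:1]=[C:2](\O)[CH:4]=[O:7]>>O[C@H:1]1[O:7][CH:4]=[C:2]1O`: C1-O7, C2-C1, C2-C4 and C4-O7. This step is classed by the bonds that change in it: a carbon-oxygen bond forms, a carbon-carbon single bond becomes a double bond, a carbon-carbon double bond becomes a single bond and a carbon-oxygen double bond becomes a single bond; the other members are steps that start from one molecule, taken from a public data set and computed anew, that share this pattern. For the class it counts which bonds change and which of them share an atom, nothing else in the molecule; no member has more than 9 non-hydrogen atoms. The reactant is an open chain of three carbon atoms with O7 at one end. C1 carries a hydroxyl group and one hydrogen and is joined by a double bond to C2. C2 carries another hydroxyl group, drawn on the same side of that double bond as the one on C1, and is joined by a single bond to C4. C4 is an aldehyde carbon, with one hydrogen and a double bond to O7. The chain C1, C2, C4, O7 has C1 and O7 as its two ends, and the new bond C1-O7 forms between them. C2-C1 drops to a single bond, C2-C4 rises to a double bond and C4-O7 drops to a single bond. The product is a four-membered ring of three carbons and one oxygen. In it C1 bears a hydroxyl group, a hydrogen and the new bond to O7, and is a stereocentre, drawn in one configuration. C2 is a ring carbon with a hydroxyl group on a carbon-carbon double bond, and C4 bears one hydrogen and the ring oxygen O7. Geometries from B3LYP-D3(BJ)/def2-SVP; on them electronic energies in the gas phase, barriers from the minimum at the reactant end of the path. At M06-2X/def2-TZVP this step's barrier is 46.6 kcal/mol, at ωB97M-V/def2-TZVP 44.4 kcal/mol: a move by -2.2 kcal/mol. That move has a median of -2.5 kcal/mol in its class (123 steps computed alike) and runs from -3.0 kcal/mol to -2.0 kcal/mol in eight of ten: this step lies inside that span. For a next step computed alike expect the barrier at ωB97M-V/def2-TZVP within 0.5 kcal/mol of its barrier at M06-2X/def2-TZVP plus the class's median: the sum lay that near in eight of ten or more of the steps counted. Left as it stands, this step's 46.6 kcal/mol at M06-2X/def2-TZVP lies 2.2 kcal/mol from its barrier at ωB97M-V/def2-TZVP; the class's median added gives a sum of 44.1 kcal/mol, 0.3 kcal/mol away: within the allowance. This step belongs to the 123 steps counted.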